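As drawn, the step `C[C:7](/[C:9](N)=[N:2]/N)=[CH:1]\N>>C[C:7]1=[C:9](N)[N:2](N)[CH:1]1N` carries an amino group on each of C1, C9 and N2 and a methyl group on C7. What is called its class here: steps of two public data sets, computed anew, whose bonds form, break and change in order between the same elements and in the same pattern as this one's. The reactant is an open chain of four heavy atoms, N2, C9, C7 and C1, with two double bonds, C9-N2 and C7-C1, joined through the single bond C9-C7. C1 stands at one end of this chain: it holds one hydrogen, its amino group and the double bond to C7. C7 holds no hydrogen, and its three neighbours are the methyl carbon, C1 and C9. C9 holds no hydrogen either, and its three neighbours are its amino nitrogen, C7 and N2. N2 stands at the other end of the chain, where it has the double bond to C9 and a single bond to the nitrogen of its amino group. The reactant contains no ring, and no atom carries a formal charge as drawn. One molecule enters and one leaves, with no atom gained or lost and no hydrogen moved between atoms. In this step C1-N2 forms between the two ends of the chain. C7-C1 drops to a single bond, C9-N2 drops to a single bond, and C9-C7 rises to a double bond. At the saddle point the reacting atoms form a ring of four atoms. The product contains a ring of four atoms, closed by the new bond C1-N2, with its one double bond now between C7 and C9. C1 now bears hydrogen, its amino group, C7 and N2, while N2 has three single bonds, to C1, C9 and its amino nitrogen. The geometries come from B3LYP-D3(BJ)/def2-SVP; the barriers, electronic energies in the gas phase, count from the minimum at the reactant end of the path. +0.3 kcal/mol: by so much this step's barrier moves from B3LYP/def2-SVP, 33.4 kcal/mol, to B3LYP-D3(BJ)/def2-SVP, 33.7 kcal/mol. The class's own record, 261 steps computed alike: a median move of -0.1 kcal/mol, eight of ten from -0.7 kcal/mol to +0.4 kcal/mol: this step lies inside that span. The class's median move, -0.1 kcal/mol, is small: what counts on a next step of this class computed alike is the allowance: the barrier at B3LYP/def2-SVP with the median added came within 0.6 kcal/mol of the barrier at B3LYP-D3(BJ)/def2-SVP in eight of ten or more of these steps. For this step too the sum came within the allowance: 33.3 kcal/mol, 0.4 kcal/mol from its barrier at B3LYP-D3(BJ)/def2-SVP; taken as it is, the barrier at B3LYP/def2-SVP misses that at B3LYP-D3(BJ)/def2-SVP by 0.3 kcal/mol; this step is one of the 261 steps counted.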